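`C[C:7]1=[C:2](C(F)(F)F)[CH2:5][N:9]=[N:1][CH2:4]1`

A trifluoromethyl group on C2 and a methyl group on C7 stand next to the two reacting methylene carbons, C5 and C4, in the step `C[C:7]1=[C:2](C(F)(F)F)[CH2:5][N:9]=[N:1][CH2:4]1>>C[C:7]([C:2](C(F)(F)F)=[CH2:5])=[CH2:4].[N:9]#[N:1]`. As drawn, from left to right, this step is a retro-Diels-Alder loss of dinitrogen from a 3,6-dihydropyridazine to a diene. The reactant `C[C:7]1=[C:2](C(F)(F)F)[CH2:5][N:9]=[N:1][CH2:4]1` is a single six-membered ring of four carbons and two nitrogens, with one carbon-carbon double bond, C7-C2, and one nitrogen-nitrogen double bond, N1-N9. The product side holds two molecules, the open-chain diene `[CH2:4]=[C:7](C)[C:2](=[CH2:5])C(F)(F)F` and dinitrogen `[N:9]#[N:1]`. Two bonds break, C5-N9 and C4-N1, and these are the only two links between the nitrogen pair and the carbon chain. C5-C2 rises to a double bond. C7-C4 rises to a double bond. C2-C7 drops to a single bond and becomes the link between the two alkene units of the diene. The double bond N1-N9 becomes the triple bond of dinitrogen. C5 and C4 each carry two hydrogens and end as the terminal methylene ends of the diene. The two ends differ as drawn: C5 is bonded to the carbon that bears the trifluoromethyl group, and C4 to the carbon that bears the methyl group. N1 and N9 carry no substituent on either side. The geometries, the harmonic frequencies and the energies all come from one level, B3LYP-D3(BJ)/def2-SVP in the gas phase; in this class one molecule becomes two; both reaction energies are taken between the separate, relaxed molecules of the two sides, the reactant side's energy being taken off the product side's. The electronic reaction energy of this step, -29.7 kcal/mol, becomes -33.4 kcal/mol with zero-point energy: the correction amounts to -3.7 kcal/mol. Every vibration keeps some energy even at absolute zero, its zero-point energy; one molecule ends as two, so some vibrations have turned into free motion, and the product side holds less zero-point energy. Taking every class together, over 8,144 computed steps in which one molecule becomes two, none larger than 24 non-hydrogen atoms, the median of the corrections is -3.8 kcal/mol and four in five fall between -5.0 kcal/mol and -2.4 kcal/mol; for a step whose class is not counted, that gives: electronic reaction energy less 3.8 kcal/mol, margin 1.4 kcal/mol. In this class by itself 345 steps are counted: a median correction of -4.0 kcal/mol, with four in five from -4.3 kcal/mol to -3.7 kcal/mol; this step's own correction lies at the upper end of that range. The class's rule gives a further step's reaction energy with zero-point energy as its electronic reaction energy less 4.0 kcal/mol, give or take 0.3 kcal/mol, that range's farthest reach from its median; the two margins come from how far the corrections scatter; the error of the level itself is in neither. On this step the coarser rule gives -33.5 kcal/mol against -33.4 kcal/mol computed: 0.1 kcal/mol apart, inside the coarser rule's margin of 1.4 kcal/mol. The class's rule, worked likewise: -29.7 kcal/mol less 4.0 kcal/mol gives -33.7 kcal/mol, 0.3 kcal/mol from the computed -33.4 kcal/mol, inside the class's margin of 0.3 kcal/mol; of the two the rule by the count of molecules lands nearer. With the geometries unchanged, a better level, ωB97M-V/def2-TZVP, gives this step an electronic reaction energy of -35.5 kcal/mol.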